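Drawn structures: `c1cccc(NC(/[CH:4]=[CH:1]/C(=O)c2cc(ccc2C)C)=O)c1.[CH:2]1[CH:6]=[CH:9]C[CH:3]=1>>C(=O)(Nc1ccccc1)[C@@H:4]1[C@H:9]2[CH:6]=[CH:2][C@@H:3]([C@H:1]1C(c1c(C)ccc(c1)C)=O)C2`. As drawn, the step is a Diels-Alder reaction. The substrate carries an aroyl ketone on C1 and an amide carbonyl on C4. The aryl ring of the ketone bears two methyl groups, and the amide nitrogen bears a phenyl group. The cyclopentadiene is a five-membered ring whose diene carbons run C3, C2, C6, C9, and its methylene carbon has no label. In the product C1 is bonded to C3 and C4 is bonded to C9. So two bonds form, C1-C3 and C4-C9. C1-C4 becomes single, as do C3-C2 and C6-C9, and C2-C6 rises to a double bond.

The forecaster had the drawings, the bonds that change, the method and the questions, and no number. The forecaster reasoned that the two carbonyl groups on the alkene should differ in strength as acceptors. It argued that the aroyl ketone should be the stronger one because donation from the nitrogen lone pair would weaken the amide carbonyl. The forecaster assumed that the ortho methyl group should twist the aryl ring out of the carbonyl plane and leave the ketone more electron-withdrawing. The forecaster concluded that C4 should be the more electrophilic end of the alkene and that C9 should attack it first. The forecaster expected C4-C9 to be clearly shorter than C1-C3 at the transition state. Counter-polarisation from the amide should temper that difference. On the barrier, the forecaster judged the diene to be reactive and the doubly activated alkene to have a low-lying acceptor orbital, and it concluded that the intrinsic barrier should be low. The forecaster expected contacts between the bound partners to stabilise the reactant side and so to raise the barrier.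

Now the calculation. A neural network potential named OrbMol v2 produced both energies and geometries. The potential stands in for ωB97M-V with def2-TZVPD. A small network trained on related steps at the potential's target DFT level corrected both geometries and energies. One convention to keep in mind: numbers mean gas-phase electronic energy, counted from the partners' complex.

Back to the two new bonds. The optimised saddle point has C1-C3 measuring 2.26 Å. The forecast of 2.36 Å for C1-C3 came out 0.10 Å too long. The other forming bond shows a C4-C9 distance of 2.15 Å in the transition structure. The guess of 2.10 Å for C4-C9 turned out 0.05 Å too short. Side by side, C1-C3 at the transition state, 2.26 Å, is longer than C4-C9, 2.15 Å. The product side has C1-C3 measuring 1.57 Å at the product end of the path and a C4-C9 distance of 1.57 Å at the path's end.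

A definition for the next part: GFN2-xTB supplied charges and Wiberg bond orders. The saddle point carries a bond order of 0.29 for C1-C3 at the saddle point and a bond order of 0.35 for C4-C9. The old alkene bond stands at a bond order of 1.43 for C1-C4. Along the diene carbons come a bond order of 1.47 for C3-C2, a bond order of 1.41 for C2-C6 and a bond order of 1.43 for C6-C9. Between the partners, the substrate has taken up electron density at the transition state, and the cyclopentadiene has given up electron density at the saddle point.

Energies close the notes. The step comes with a -23.3 kcal/mol reaction energy between the path's two minima. For the height of the saddle point the calculation finds a 14.7 kcal/mol barrier. The blind forecast of 14.0 kcal/mol for the barrier turned out 0.7 kcal/mol too low. The start is one located arrangement of the partners, in one conformer, which need not be the lowest.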